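Groups next to the metal come first in answering your question, what this cobalt complex does to its alkene: `[CoH:4]<-1(<-[C-]#[O+])(<-[C-:1]#[O+])(<-[CH2:3]=[CH:5]1CN(c1nc(C)nc(Nc2c(cccc2C)C)n1)CC=C)<-[P:6](C)(C)C>>[Co:4](<-[C-]#[O+])(<-[C-:1]#[O+])([CH2:3][CH2:5]CN(c1nc(nc(n1)C)Nc1c(C)cccc1C)CC=C)<-[P:6](C)(C)C`

In the starting complex Co4 holds trimethylphosphine and two carbon monoxide ligands. Beside them Co4 holds the hydrogen H4 and the alkene C3-C5, whose carbon C5 carries the side chain, a tertiary amine with an allyl group and a substituted triazine ring. The step is a hydride shift from cobalt to the inner carbon of a bound alkene. C5-H4 forms while Co4-H4 and Co4-C5 turn into an agostic contact. In the drawing of the end, C3 stays on Co4 as an alkyl carbon, C5 has gained H4, and the phosphine and both carbon monoxide ligands remain on the metal. Structures and energies rest on OrbMol v2 (a neural network potential); OrbMol v2 approximates ωB97M-V/def2-TZVPD, and a small network taught at this level on like steps corrected energies and geometries alike.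

The drawing leaves some questions open. How does the alkene lie at the start? The alkene starts lined up with the bond from Co4 to H4. What becomes of the place of the phosphine on the metal? At the start P6 stands opposite H4 on Co4, and at the end it still stands opposite H4. What links the metal to the new carbon-hydrogen bond at the end? At the end H4 and C5 are held by Co4 in an agostic contact, which the drawing omits. Which spin state was used? The complex was computed as a singlet at all three points.

Now follow the shape, taking the hydrogen first. C5-H4 moves from 1.62 Å in the transition state to 1.23 Å in the second minimum. Co4-H4 comes to 1.49 Å at the saddle point, against 1.47 Å in the first minimum and 1.63 Å in the second minimum. Next come the contacts between the metal and the former alkene. Co4-C5 is 2.11 Å at the transition state, against 2.17 Å in the first minimum and 2.13 Å in the second minimum. Co4-C3 is 2.07 Å at the saddle point and 1.97 Å in the second minimum. At the saddle point C5-C3 reads 1.41 Å; it is 1.37 Å in the first minimum and 1.48 Å in the second minimum. The angle C3-Co4-H4 is 89° in the transition state. The remaining ligands complete the picture. Co4-C1 passes from 1.76 Å in the first minimum to 1.78 Å in the transition state and to 1.81 Å in the second minimum. At the saddle point Co4-P6 measures 2.15 Å; it is 2.17 Å in the first minimum and 2.12 Å in the second minimum.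

Then turn to the energies. Barriers count from the first minimum, in gas-phase electronic energy. The hydride crosses a barrier of 2.1 kcal/mol. A single initial conformer underlies the barrier. The step ends 1.3 kcal/mol below its start, and the second minimum faces a return barrier of 3.4 kcal/mol. In one direction, forward or back, the barrier is near the error of the method. The electronic energies hold no zero-point energy, and a hydrogen moves in this step.

Were other arrangements around the metal tried? Forms with the ligands rearranged were not computed. And did the allyl group on the side chain get a turn? No other reactive group of the molecule was tried. This is one step of the cycle, from a complex taken as already formed. The drawing fixed which carbon ends on cobalt, and the calculation did not choose it.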